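I start with what is drawn. `CC[C:1]#[N+:5][CH2-:3]` has an ethyl group on C1, and N5 stands between C1 and the methylene end C3. `C/[CH:7]=[CH:9]/C(F)(F)F` has a double bond between C7 and C9, with a methyl group on C7 and a trifluoromethyl group on C9. The two carbons of the double bond carry different groups. The two outer carbons of the other molecule differ as well: an ethyl group at C1, two hydrogens at C3. That is my fork.

C1 and C3 each take one new carbon-carbon bond, and C7 and C9 each take one. There are two ways to pair them. Path 1 is `CC[C:1]#[N+:5][CH2-:3].C/[CH:7]=[CH:9]/C(F)(F)F>>CC[C:1]1=[N:5][CH2:3][C@@H:9](C(F)(F)F)[C@@H:7]1C`. Here C1-C7 forms and C3-C9 forms. The methyl-bearing C7 is then bonded to C1, and the trifluoromethyl-bearing C9 is bonded to C3. Path 2 is `CC[C:1]#[N+:5][CH2-:3].C/[CH:7]=[CH:9]/C(F)(F)F>>CC[C:1]1=[N:5][CH2:3][C@H:7](C)[C@H:9]1C(F)(F)F`. Here C1-C9 forms and C3-C7 forms, and the two groups change places. On either path, two bonds form, C1-N5 drops from a triple to a double bond and C7-C9 drops to a single bond.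

Two things are open. How far has each new bond come at each transition state? And how high is each barrier?

I take the bonds now, and I fix my yardstick for them. By bond order is meant the Wiberg bond order in the IAO basis, at B3LYP-D3(BJ)/def2-SVP.

Path 1 comes first. What are the two new contacts at its saddle point? C1-C7 at the transition state of path 1, 2.38 Å, is shorter than C3-C9, 2.62 Å. How far have these bonds come? C1-C7 stands at 24% of its change in bond order at the transition state of path 1, and C3-C9 stands at 19% of its change in bond order.

I move on to path 2 and ask the same two questions. C3-C7 at the transition state of path 2, 2.51 Å, is longer than C1-C9, 2.47 Å. C1-C9 stands at 19% of its change in bond order at the transition state of path 2, and C3-C7 stands at 23% of its change in bond order. Does either bond stand out on this path? C3-C7 and C1-C9 are about equally far along at the transition state of path 2.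

Where do these saddle points stand along their paths? The transition state is early in both paths.

Both paths leave from the same two molecules. I can now set their barriers side by side. What follows is electronic energy at ωB97M-V/def2-TZVP on geometries from B3LYP-D3(BJ)/def2-SVP in the gas phase, with each barrier counted from the separated molecules, wherever nothing else is named. The barrier in electronic energy above the separated molecules at ωB97M-V/def2-TZVP//B3LYP-D3(BJ)/def2-SVP in the gas phase on path 1, 2.5 kcal/mol, and that on path 2, 2.8 kcal/mol, are about the same. How wide is the gap between them? The barrier in electronic energy above the separated molecules at ωB97M-V/def2-TZVP//B3LYP-D3(BJ)/def2-SVP in the gas phase of path 2 and that of path 1 lie 0.3 kcal/mol apart, which counts as about the same. What can I say of the two paths from this? Path 1 and path 2 lie too close to name a winner.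

I turn to the products. Path 1 ends in `CCC1=NC[C@@H](C(F)(F)F)[C@@H]1C`, and path 2 ends in `CCC1=NC[C@H](C)[C@H]1C(F)(F)F`. They hold the same atoms, with the two groups bonded in different places. How do their reaction energies compare? The reaction energy in electronic energy between the separate, relaxed molecules of the two sides at ωB97M-V/def2-TZVP//B3LYP-D3(BJ)/def2-SVP in the gas phase on path 2, -78.8 kcal/mol, is higher than that on path 1, -80.1 kcal/mol.

One more comparison of the two barriers remains. The barrier in electronic energy above the separated molecules at B3LYP-D3(BJ)/def2-SVP in the gas phase on path 1, -0.5 kcal/mol, and that on path 2, -0.6 kcal/mol, are about the same.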